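Note to self: start with the groups on the reacting atoms, as drawn: `[H]/N=C1\[C-:5](C)[C@@H:8](C)[N+:7]1=C>>[H]/N=C(\[C:5](C)=[CH:8]/C)[N:7]=C`. A class here gathers steps in which the same bonds change; in this step a carbon-nitrogen bond breaks and a carbon-carbon single bond becomes a double bond; its fellow members are steps that start from one molecule, from a public data set, recomputed here. In the steps of one class the same bonds change and the same ones share an atom; the members have at most 10 non-hydrogen atoms.

The reactant is a four-membered ring of three carbons and one nitrogen. C5 carries a methyl group and a formal negative charge. Its ring neighbour C8 carries a methyl group and one hydrogen, and it is the one stereocentre in the drawing. N7 carries the formal positive charge; it is bonded to C8 and to the unlabelled ring carbon, and it has a double bond out of the ring to a methylene carbon. The unlabelled carbon closes the ring back to C5 and has its own double bond out of the ring, to a nitrogen bearing hydrogen. C8 is bonded to both charged atoms, and the bond to be lost runs from it to the positive nitrogen.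

The step itself: C8-N7 breaks, which opens the ring, and C5-C8 rises to a double bond. The product is an open chain with no formal charges. C5 now bears its methyl group, the unlabelled carbon and the double bond to C8. C8 bears a methyl group and a hydrogen and is no longer a stereocentre. N7 now has two neighbours, the unlabelled carbon and the methylene carbon.

One level throughout, B3LYP-D3(BJ)/def2-SVP, geometries and harmonic frequencies included; 298.15 K, an ideal gas at 1 atm; in this class one molecule passes through the saddle point; each barrier is taken from the minimum at the reactant end of the path. Zero-point energy, thermal enthalpy and entropy all change on the way up; the first two changes, and minus the temperature times the third, make the electronic barrier a free energy of activation. In electronic energy the barrier is 15.5 kcal/mol, in free energy 14.7 kcal/mol: this step's correction comes to -0.8 kcal/mol. The class is counted over 74 steps: their median correction is -1.0 kcal/mol, and four in five of them fall between -1.6 kcal/mol and -0.5 kcal/mol; the step told here lies inside that range. For a further step of the class: its electronic barrier less 1.0 kcal/mol, margin 0.6 kcal/mol: enough in at least four of five counted steps. The rule's answer for this step is 14.5 kcal/mol, the calculated barrier 14.7 kcal/mol; they part by 0.2 kcal/mol: inside the margin.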